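`[N-:5]=[N+:3]=[O:2].COC[CH:8]=[C:9](C)C>>COC[C@@H:8]1[O:2][N:3]=[N:5][C:9]1(C)C`

`[N-:5]=[N+:3]=[O:2].C[C:9](C)=[CH:8]Oc1ccccc1>>C[C:9]1(C)[N:5]=[N:3][O:2][C@H:8]1Oc1ccccc1`

The pair shown is made of two reactions of a single class: each time, from left to right as drawn, a 1,3-dipolar cycloaddition of nitrous oxide to an alkene.

Both the methoxymethyl member and the phenoxy member have nitrous oxide, the chain N5-N3-O2, on the left-hand side, beside an alkene whose double bond joins C8 to C9, with two methyl groups on C9 and one hydrogen on C8. On the right-hand side of each reaction stands a single molecule, a ring of five atoms in the sequence O2, N3, N5, C9, C8. Two bonds form: O2-C8 and N5-C9 are new on the right-hand side. No link between atoms is gone entirely; C8-C9 drops to a single bond, and O2-N3 drops to a single bond. The formal charges on N3 and N5 of the left-hand side are absent from the ring, and C8 is a stereocentre there. The one group that is changed is the substituent on C8, an atom whose bonds change, and it keeps that place on both sides. In the methoxymethyl member C8 bears a methylene carbon, with the ether oxygen on that carbon. In the phenoxy member C8 bears an oxygen directly, and that oxygen carries the benzene ring; in the product C8 holds two oxygen atoms, O2 and this one.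

Neither the kind of energy nor the medium changes: each number is an electronic reaction energy in the gas phase; either member's reaction energy is a difference between the separate, relaxed molecules of the two sides: right-hand side less left-hand side; lower means further towards the negative; at 1.0 kcal/mol or less apart, two reaction energies are too close to call; structures are not part of the comparison: reactants and products are those optimised at B3LYP-D3(BJ)/def2-SVP for both levels. For the reaction energy at M06-2X/def2-TZVP the calculation returns -13.3 kcal/mol for the methoxymethyl member and -15.2 kcal/mol for the phenoxy member; the phenoxy member's reaction energy is the lower of the two, by 1.9 kcal/mol. The methoxymethyl member's reaction energy at ωB97M-V/def2-TZVP amounts to -15.4 kcal/mol, the phenoxy member's to -18.0 kcal/mol: the phenoxy member is lower in reaction energy by 2.6 kcal/mol. The difference, the phenoxy member's reaction energy less the methoxymethyl member's, is itself a reaction energy: that of a formal exchange, the phenoxy member's reaction run forwards and the methoxymethyl member's run backwards. The shifts from M06-2X/def2-TZVP to ωB97M-V/def2-TZVP are -2.1 kcal/mol (the methoxymethyl member) and -2.8 kcal/mol (the phenoxy member); the difference was -1.9 kcal/mol and becomes -2.6 kcal/mol: a change of 0.7 kcal/mol. The count for this class covers 245 pairs built from 216 reactions: signs aside, the median is 2.2 kcal/mol for a reaction energy's shift and 0.2 kcal/mol for a difference's change, and 0.5 kcal/mol bounds the change in eight pairs out of ten; a lower member is named at M06-2X/def2-TZVP in 173 pairs; at ωB97M-V/def2-TZVP that member stays lower in 167, gives way in none, and the call is too close in 6; this pair is one of the pairs counted for the class. Given a further pair from this class, estimate the difference at ωB97M-V/def2-TZVP by the one at M06-2X/def2-TZVP; eight times out of ten the two lie within 0.5 kcal/mol; the lower member stays the lower in 167 of 173 pairs that can be ranked; for a single reaction energy the median shift is 2.2 kcal/mol: at least twice a difference's 0.2 kcal/mol; the 0.5 kcal/mol reflects how the differences scatter, not how accurate either level is. In this pair the difference changes by 0.7 kcal/mol, outside the rule's 0.5 kcal/mol; at M06-2X/def2-TZVP as at ωB97M-V/def2-TZVP, the lower reaction energy belongs to the phenoxy member.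

How often such an estimate holds was counted on some computed cases of the class; for further cases it may hold less often.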